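`C[CH:1]=[C:5]=O.O=[C:6]=[CH:2]F`

Look at the reacting atoms in this step and you find a methyl group on C1 and a fluorine on C2: `C[CH:1]=[C:5]=O.O=[C:6]=[CH:2]F>>C[C@H:1]1[C:5](=O)[C@H:2](F)[C:6]1=O`. As drawn, from left to right, this step is a [2+2] cycloaddition of two ketenes to a cyclobutane-1,3-dione.

Which molecule brings which atoms? The ketene with the methyl group, `C[CH:1]=[C:5]=O`, brings its end carbon C1 and its central carbon C5. The ketene with the fluorine, `O=[C:6]=[CH:2]F`, brings its end carbon C2 and its central carbon C6. And on the product side? You have one molecule, `C[C@H:1]1[C:5](=O)[C@H:2](F)[C:6]1=O`, a four-membered ring with two ketone groups. What is new there? Two bonds form, C1-C6 and C5-C2, each joining the substituted end of one ketene to the central carbon of the other. What is gone? The carbon-carbon double bonds of the two ketenes: C1-C5 drops to a single bond, and C2-C6 drops to a single bond. C1 and C2 are stereocentres in the product, each drawn with its configuration.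

Both reaction energies are taken between the separate, relaxed molecules of the two sides, the reactant side's energy being taken off the product side's; in this class two molecules become one; geometries, harmonic frequencies and energies are all computed at B3LYP-D3(BJ)/def2-SVP in the gas phase; free energies are for ideal gases at 298.15 K, each species at 1 atm. A correction of +16.2 kcal/mol leads from this step's reaction energy of -36.1 kcal/mol in electronic energy to -19.9 kcal/mol in free energy. +13.6 kcal/mol is the entropy term by itself: two freely moving molecules have become one, which trades translation and rotation for vibration; the remaining +2.6 kcal/mol of the correction comes from zero-point energy and thermal enthalpy. For the 22,021 computed steps of whatever class in which two molecules become one, the largest with 28 non-hydrogen atoms, the correction has a median of +18.1 kcal/mol, and four in five lie between +16.1 kcal/mol and +19.7 kcal/mol; for a similar step of a class not counted here: add 18.1 kcal/mol to its electronic reaction energy; margin 2.0 kcal/mol. The margin is too narrow for some kinds of joining, though, whose correction is only about 15 kcal/mol. Narrowed to this class (52 counted steps) the median correction is +16.6 kcal/mol and four in five fall between +15.8 kcal/mol and +17.3 kcal/mol; this step's own correction lies inside that range. On a further step of the class the estimate of the reaction energy in free energy is its electronic reaction energy plus 16.6 kcal/mol, give or take 0.8 kcal/mol, as far as that range reaches from the median; a margin here is on the correction alone, not on the reaction energy's own accuracy. This step by the coarser rule: -18.0 kcal/mol, against -19.9 kcal/mol from the calculation, a gap of 1.9 kcal/mol, inside that rule's margin of 2.0 kcal/mol. By the class's rule the estimate is -36.1 kcal/mol plus 16.6 kcal/mol, or -19.5 kcal/mol: a gap of 0.4 kcal/mol to the computed -19.9 kcal/mol, inside that rule's margin of 0.8 kcal/mol; the nearer estimate is the class's.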